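`[Cl:1][C:9][Cl:7].O=[N+]([O-])c1ccc([C:8]#[C:2]c2ccccc2)cc1`

This case begins with the groups on the reacting atoms. The alkyne carbons C8 and C2 each carry an aryl ring: C8 bears a ring with a nitro group para to the alkyne, and C2 bears an unsubstituted phenyl ring. The other reactant is a single carbon, C9, which carries the chlorine atoms Cl1 and Cl7 and nothing else, and so has two bonds as drawn. The reaction as drawn is `[Cl:1][C:9][Cl:7].O=[N+]([O-])c1ccc([C:8]#[C:2]c2ccccc2)cc1>>O=[N+]([O-])c1ccc([C:8]2=[C:2](c3ccccc3)[C@@:9]2([Cl:1])[Cl:7])cc1`.

Set side by side, the two ends of this equation show an addition: every atom of both reactants reappears in the product, and nothing is lost. No hydrogen stands on C8, C2 or C9 on either side, and none moves. The nitro group, drawn with a positive nitrogen and a negative oxygen, stands unchanged in the product, as do both aryl rings.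

The change lies at the three carbons. At C8 the reactant shows a single bond to its ring and a triple bond to C2; the product shows a single bond to the same ring, a double bond to C2 and a single bond to C9. C2 shows the same change, with the phenyl ring as its substituent. C9 has four bonds in the product: to Cl1, Cl7, C8 and C2.

The product is a cyclopropene, a three-membered ring with one double bond in it. C8, C2 and C9 are the members of that ring, and the double bond lies between C8 and C2. The two ends of the alkyne differ, but C9 is bonded to both of them, so the drawing leaves a single constitution for the product. What the drawing leaves open is the height of the barrier to this addition.

Energies are electronic, at B3LYP-D3(BJ)/def2-SVP; the barrier is counted from the complex of the two partners; each number in a solvent rests on single points at the gas-phase geometries and is set against the gas phase; 0.5 kcal/mol or less counts as about the same. In the calculation the addition has a barrier of 1.5 kcal/mol in the gas phase. In acetonitrile the conductor-like model raises the barrier by 0.8 kcal/mol and SMD leaves it unchanged to the tenth of a kcal/mol: the second counts as about the same as in the gas phase. In toluene the conductor-like model raises the barrier by 0.4 kcal/mol and SMD lowers it by 0.4 kcal/mol: both count as about the same as in the gas phase. In the conductor-like model the barrier comes out about the same in acetonitrile and in toluene: 0.4 kcal/mol apart. Charges are IAO charges. The labelled atoms are the alkyne carbons C8 and C2, the carbene carbon C9 and its chlorine atoms Cl1 and Cl7; C9-C8 and C9-C2 form as new bonds, and C8-C2 is a triple bond in the alkyne and a double bond in the product. The labelled atoms bear about as much charge, whatever its sign, at the transition state as at the reactant end of the path. Of every 100 steps computed alike whose labelled atoms bear about as much charge, signs aside, at the transition state, acetonitrile in the conductor-like model lowers the barrier in 46, leaves it about the same in 36 and raises it in 18: this step is one of the 18 with the higher barrier; in SMD acetonitrile leaves this step's barrier about the same.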